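What could the forecaster see, and what not? It had the two reactants, `[C-:9]#[O+:6]` and `N[C:4](=O)[N:3]=[C:8]=O`, the product `N[C:4](=O)[C:8](=O)[N:3]=[C:9]=[O:6]`, and the list of bonds that change. It had no geometry of the saddle point and no energy.

What do the drawn structures say by themselves? In the reactant N3 is bonded to C4 and to C8. In the product N3 is bonded to C8 and to C9, and C8 is bonded to C4. Two bonds are new in the product, N3-C9 and C8-C4. The bond C4-N3 breaks. The amino group and one oxygen stand on C4 on both sides of the reaction, and C8 carries its own oxygen on both sides.

How did the forecaster come to its barrier? The forecaster reasoned that the groups present would do little to bring the cost down. It thought the amino group on C4 would stabilise the reactant and would therefore resist the loss of C4-N3. The forecaster judged that the oxygens on C4 and C8 would help the new carbon-carbon bond only a little, since it expected a bond between two carbonyl carbons to be weak. It reasoned that carbon monoxide would be a poor nucleophile toward N3, so that N3-C9 should be costly to make. From these points the forecaster concluded that the barrier should stand above what pericyclic reactions commonly show.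

How did it come to the look of the transition state? The forecaster argued that bond breaking and bond making would be closely coupled and that the product bonds would be moderately strong. It therefore expected a central transition state. It guessed one and the same length for the stretched C4-N3 and for the forming C8-C4.

The RGD1 data set gives the saddle point and the energies: electronic energies at B3LYP-D3/TZVP in the gas phase, each side as the set optimised it, each molecule on its own. Ours, on the set's geometries, are the bond orders (Wiberg, IAO basis) and the IAO charges, at B3LYP-D3(BJ)/def2-SVP. The set assigned the saddle point to this reaction with a trained classifier, and it reports no path followed from it at a DFT level.

How long are the changing bonds at the saddle point? The optimised structure has C8-C4 at 1.89 Å at the transition state. On this carbon-carbon distance, the forecast of 1.95 Å for C8-C4 came out 0.06 Å too long, which counts as a hit. The bond that breaks appears as C4-N3 at 2.15 Å. The forecast of 1.95 Å for C4-N3 came out 0.20 Å too short. The third distance belongs to carbon monoxide and the nitrogen, with N3-C9 at 1.71 Å.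

What do the bond orders say of the same picture? The Wiberg analysis shows C4-N3 with a bond order of 0.18, and beside it C8-C4 with a bond order of 0.39 and N3-C9 with a bond order of 0.71. The two bonds that only change their order appear as C9-O6 with a bond order of 2.29 and C8-N3 with a bond order of 1.63.

How far has each bond come? For the breaking bond, C4-N3 has made 82% of its change in bond order. For the two forming bonds, C8-C4 has made 46% of its change in bond order, and N3-C9 has made 38% of its change in bond order. Set against each of them in turn, at the transition state, C4-N3 is further along than C8-C4, and at the transition state, N3-C9 is less advanced than C4-N3. On average the three forming and breaking bonds stand at 55% of their change in bond order at the transition state. Where this places the saddle point between the two sides: the blind forecast that the transition state would be central holds: the saddle point is central.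

How do the two sides compare in energy? The data set has a reaction energy that comes to -8.3 kcal/mol. For the way back it has a reverse barrier of 76.4 kcal/mol above the product.

How high is the barrier in the forward direction? The calculation finds a barrier above the separate reactants that comes to 68.1 kcal/mol. The blind forecast of 45.0 kcal/mol for the barrier came out 23.1 kcal/mol too low.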